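Look at what sits around the reacting atoms in `[H]/N=[C:9](\C)[C@@H:4](C)[CH2:7][OH:1]`. C9 is an imine carbon: it has a double bond to nitrogen, a methyl group, and a single bond to C4. C4 is a carbon with a methyl group and one hydrogen, and it is bonded to the methylene carbon C7. C7 holds the hydroxyl oxygen O1. The chain therefore reads C9, C4, C7, O1, and these four atoms are the ones that make up the four-membered ring at the transition state.

The products are propene, `C[CH:4]=[CH2:7]`, and `[H]/N=[C:9](\C)[OH:1]`. Setting the two sides next to each other gives the list of changes. C9-O1 forms. C4-C9 breaks. C7-O1 breaks. C4-C7 rises to a double bond. The hydroxyl group keeps its hydrogen; only its carbon partner differs between the two sides.

What would one expect from the drawings alone? The forecaster reasoned that a four-centred exchange of this kind should be costly, because the orbitals of the four ring atoms could not overlap well around the ring. The forecaster thought that the imine carbon would act as an electrophile toward the lone pair of the hydroxyl oxygen, and that the nitrogen could take up some of the developing charge. It reasoned that this polar help should take something off the barrier. The forecaster argued that the oxygen could begin to bond to C9 before the carbon-carbon bond was much weakened, so that the new bond should be the further advanced of the two. The forecaster pictured O1 fairly close to C9, with C4-C9 expected to be stretched but not gone.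

Now the geometry. The calculation gives C9-O1 at 1.57 Å and C4-C9 at 1.82 Å and C7-O1 at 1.89 Å at the transition state. On the new bond to oxygen: the forecast of 1.85 Å for C9-O1 is 0.28 Å longer than the calculated value. On the carbon-carbon bond of the ring: the forecast of 2.05 Å for C4-C9 is 0.23 Å longer than the calculated value.

Distances alone do not say how much of each bond is there. A word on terms: by bond order is meant the Wiberg bond order in the IAO basis, by charge the IAO charge, at B3LYP-D3(BJ)/def2-SVP on the data set's geometries. The calculation gives C9-O1 with a bond order of 0.71 at the transition state and C4-C9 with a bond order of 0.60. The old bond to oxygen appears as C7-O1 with a bond order of 0.44, and the coming alkene bond as C4-C7 with a bond order of 1.23. As shares of each bond's own change, C9-O1 stands at 66% of its change in bond order, and C4-C9 stands at 39% of its change in bond order. On these two bonds: the blind forecast that C9-O1 would be further along than C4-C9 at the transition state holds: C9-O1 is further along than C4-C9 at the transition state. For the third bond, C7-O1 stands at 55% of its change in bond order at the transition state. Over the whole ring, the three forming and breaking bonds have made 53% of their change in bond order on average, and the transition state is central.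

Where does the charge sit in the ring? The calculation puts 0.34 e on C9 at the transition state and -0.47 e on O1.

That leaves the cost. As a convention, energies are given in electronic energy at B3LYP-D3/TZVP in the gas phase, unless something else is named, and a barrier is counted from the reactant as the data set optimised it on its own. The energies are the RGD1 data set's own, at B3LYP-D3/TZVP; the set assigned the saddle point to this reaction with a trained classifier and reports no path followed from it at a DFT level; bond orders and charges are ours, at B3LYP-D3(BJ)/def2-SVP on the data set's geometries. The calculation gives a 74.2 kcal/mol barrier in electronic energy at B3LYP-D3/TZVP in the gas phase (above the reactant as the data set optimised it on its own). On the height of the barrier: the blind forecast of 62.0 kcal/mol for the barrier in electronic energy at B3LYP-D3/TZVP in the gas phase (above the reactant as the data set optimised it on its own) lies 12.2 kcal/mol under the calculated value. For the two sides set against each other, the calculation gives a reaction energy in electronic energy at B3LYP-D3/TZVP in the gas phase (between the molecules of the two sides, each as the data set optimised it on its own) that comes to 5.0 kcal/mol. For the back reaction of propene with the second product, the calculation gives a 69.2 kcal/mol reverse barrier in electronic energy at B3LYP-D3/TZVP in the gas phase (above the separate products, each as the data set optimised it on its own).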